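`C[Si](C)(C)C[C@@H:8]1[CH:1]=[CH:7][C:5]1=O`

Start with what sits around the reacting atoms. The reactant is a four-membered ring. C5 carries the carbonyl oxygen, C7 and C1 share the ring's double bond, and C8 carries one hydrogen and a trimethylsilylmethyl group. C8 and C5 are neighbours in the ring, so the substituent stands right on the bond that matters. Here is the step as drawn: `C[Si](C)(C)C[C@@H:8]1[CH:1]=[CH:7][C:5]1=O>>C[Si](C)(C)C/[CH:8]=[CH:1]\[CH:7]=[C:5]=O`.

What changes? C5-C8 breaks. C5-C7 rises to a double bond and C1-C8 rises to a double bond, while C7-C1 drops to a single bond. As drawn, from left to right, this step is an electrocyclic ring opening of a cyclobutenone to a vinylketene.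

What would you expect from the structures alone? The forecaster reasoned that opening the four-membered ring would bring relief, and that the less stable ketene unit would offset it. It inferred that the trimethylsilylmethyl group would have to rotate inward during the opening. The forecaster judged that this inward motion would push the barrier above that of the bare ring. It expected the crowded cis product to be destabilised too, and it concluded that the opening should be clearly endothermic.

So how high is the climb? Barriers are counted from the reactant at its lowest located minimum; unless something else is named they are given in electronic energy, in the gas phase, at ωB97M-V/def2-TZVP//B3LYP-D3(BJ)/def2-SVP. For this saddle point the calculation gives a barrier in electronic energy above the reactant at its lowest located minimum at ωB97M-V/def2-TZVP//B3LYP-D3(BJ)/def2-SVP in the gas phase that comes to 32.9 kcal/mol. The blind forecast of 33.0 kcal/mol for the barrier in electronic energy above the reactant at its lowest located minimum at ωB97M-V/def2-TZVP//B3LYP-D3(BJ)/def2-SVP in the gas phase was 0.1 kcal/mol too high, which counts as a hit.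

Now hold the saddle point fixed and change the kind of energy. Take zero-point energy and you arrive at a barrier in electronic energy with zero-point energy above the reactant at its lowest located minimum at ωB97M-V/def2-TZVP//B3LYP-D3(BJ)/def2-SVP in the gas phase that comes to 30.8 kcal/mol. Enthalpy brings you to a barrier in enthalpy above the reactant at its lowest located minimum at ωB97M-V/def2-TZVP//B3LYP-D3(BJ)/def2-SVP in the gas phase that comes to 31.1 kcal/mol. The free energy of activation is the gap in Gibbs free energy between the saddle point and the reactant, with enthalpy and the entropy term both counted. In the harmonic treatment you have a barrier in free energy (harmonic, 1 atm) above the reactant at its lowest located minimum at ωB97M-V/def2-TZVP//B3LYP-D3(BJ)/def2-SVP in the gas phase that comes to 29.9 kcal/mol. Treat the low modes after Grimme and you have a barrier in free energy (low modes after Grimme, 1 atm) above the reactant at its lowest located minimum at ωB97M-V/def2-TZVP//B3LYP-D3(BJ)/def2-SVP in the gas phase that comes to 30.3 kcal/mol. The standard state comes next, with a barrier in free energy (harmonic, 1 M) above the reactant at its lowest located minimum at ωB97M-V/def2-TZVP//B3LYP-D3(BJ)/def2-SVP in the gas phase that comes to 29.9 kcal/mol and a barrier in free energy (low modes after Grimme, 1 M) above the reactant at its lowest located minimum at ωB97M-V/def2-TZVP//B3LYP-D3(BJ)/def2-SVP in the gas phase that comes to 30.3 kcal/mol.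

What happens if you keep the geometries and change the level? On the geometries optimised at B3LYP-D3(BJ)/def2-SVP, the saddle point's and those of the minima on both sides, the barrier in electronic energy above the reactant at its lowest located minimum in the gas phase comes to 30.5 kcal/mol at B3LYP-D3(BJ)/def2-SVP, 30.2 kcal/mol at B3LYP/6-31G(d), 28.1 kcal/mol at B3LYP-D3(BJ)/def2-TZVP, 32.0 kcal/mol at M06-2X/def2-TZVP and 32.9 kcal/mol at ωB97M-V/def2-TZVP. How does each compare with the level of the geometry? First, going from B3LYP-D3(BJ)/def2-SVP to B3LYP/6-31G(d)//B3LYP-D3(BJ)/def2-SVP, in electronic energy in the gas phase, moves the barrier, counted from the reactant at its lowest located minimum, by 0.3 kcal/mol, which counts as about the same. Next, going from B3LYP-D3(BJ)/def2-SVP to B3LYP-D3(BJ)/def2-TZVP//B3LYP-D3(BJ)/def2-SVP, in electronic energy in the gas phase, lowers the barrier, counted from the reactant at its lowest located minimum, by 2.4 kcal/mol. And finally, going from B3LYP-D3(BJ)/def2-SVP to M06-2X/def2-TZVP//B3LYP-D3(BJ)/def2-SVP, in electronic energy in the gas phase, raises the barrier, counted from the reactant at its lowest located minimum, by 1.5 kcal/mol.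

What does a surrounding continuum do? Going from the gas phase to a conductor-like polarizable continuum model of acetonitrile at B3LYP-D3(BJ)/def2-SVP, in electronic energy, moves the barrier, counted from the reactant at its lowest located minimum, by 0.7 kcal/mol, which counts as about the same, and going from the gas phase to the SMD (solvation model based on density) continuum model of acetonitrile at B3LYP-D3(BJ)/def2-SVP, in electronic energy, moves the barrier, counted from the reactant at its lowest located minimum, by 0.8 kcal/mol, which counts as about the same. For the other solvent, going from the gas phase to a conductor-like polarizable continuum model of toluene at B3LYP-D3(BJ)/def2-SVP, in electronic energy, moves the barrier, counted from the reactant at its lowest located minimum, by 0.4 kcal/mol, which counts as about the same, and going from the gas phase to the SMD (solvation model based on density) continuum model of toluene at B3LYP-D3(BJ)/def2-SVP, in electronic energy, moves the barrier, counted from the reactant at its lowest located minimum, by 0.4 kcal/mol, which counts as about the same.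

Where does the step lead? The path closes with a -4.9 kcal/mol reaction energy in electronic energy between the minima at the two ends of the path at ωB97M-V/def2-TZVP//B3LYP-D3(BJ)/def2-SVP in the gas phase. The geometry's own level gives a -8.8 kcal/mol reaction energy in electronic energy between the minima at the two ends of the path at B3LYP-D3(BJ)/def2-SVP in the gas phase. The relaxed molecules show a -4.2 kcal/mol reaction energy in electronic energy between the separate, relaxed molecules of the two sides at ωB97M-V/def2-TZVP//B3LYP-D3(BJ)/def2-SVP in the gas phase. The blind forecast of 9.0 kcal/mol for the reaction energy in electronic energy between the separate, relaxed molecules of the two sides at ωB97M-V/def2-TZVP//B3LYP-D3(BJ)/def2-SVP in the gas phase was 13.2 kcal/mol too high.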